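`[CuH:1]<-1<-2(<-[P](C)(c3c(cccc3)[P]1(C)C)C)<-[CH2:2]=[CH:3]2Cn1c(=O)c2n(c(-c3ccc(C(F)(F)F)cc3)nc2n(c1=O)C)C`

On Cu1 we find a hydrogen, H1, an alkene, C2-C3, held side-on through both of its carbons, and a pair of phosphorus atoms. We put the whole step on the board: `[CuH:1]<-1<-2(<-[P](C)(c3c(cccc3)[P]1(C)C)C)<-[CH2:2]=[CH:3]2Cn1c(=O)c2n(c(-c3ccc(C(F)(F)F)cc3)nc2n(c1=O)C)C>>[Cu:1]<-1([CH2:2][CH2:3]Cn2c(=O)n(c3c(c2=O)n(C)c(-c2ccc(C(F)(F)F)cc2)n3)C)<-[P](C)(c2c([P]1(C)C)cccc2)C`. The ligands of Cu1 at the start include bis(dimethylphosphino)benzene. Now for the alkene itself. C2 is its terminal carbon, a methylene, and C3 carries a methylene group that ties the alkene to a ring nitrogen of a fused ring system. That ring system bears carbonyl groups, methyl groups on nitrogen and, at its far edge, a phenyl ring with a trifluoromethyl group. The neural network potential OrbMol v2 produced energies and geometries; the potential was trained to reproduce ωB97M-V/def2-TZVPD, and geometries and energies carry a correction from a small network, which learned at that level from related steps but from none that leave copper on the end carbon. We turn to the atoms in motion and leave the ring system aside. By the drawing, C3-H1 forms while Cu1-H1 and Cu1-C3 break. Cu1 and C2 stay bonded throughout, and at the end C3 carries the former H1 along with its methylene group and C2. In kind, the step is an insertion of an alkene into a copper-hydrogen bond that leaves copper on the end carbon. The board still leaves us some questions. Which alkene carbon takes H1, and who chose it? The direction of addition was fixed by the drawing and not found by the calculation, and the direction that puts Cu1 on C3 is not covered here. Could the carbonyl groups or any other part of the ring system compete for H1? No other reactive group of the molecule was examined. Which spin state do we assign to copper along the way? The complex was computed as a singlet throughout. Next we ask how far H1 has travelled at the barrier top, and how copper and the alkene respond. C3-H1 is 1.62 Å at the saddle point. Cu1-H1 runs from 1.58 Å at the start to 1.62 Å at the saddle. Cu1-C3 passes from 2.16 Å at the start to 2.10 Å in the transition state. C3-C2 is 1.36 Å at the start and 1.43 Å at the saddle point. What can we say about the shape once the alkyl group has formed? Bond lengths at the end are not given, as too few were checked. We move across the board to the energies. The measure is gas-phase electronic energy, from the first minimum. The climb from the start is a 10.8 kcal/mol barrier. The barrier is that of one initial conformer. The step ends 13.2 kcal/mol below its start, which leaves a barrier that comes to 24.0 kcal/mol for the way back. Do these figures include the vibrations of the travelling hydrogen? Electronic energies hold no zero-point energy, and a hydrogen moves in this step.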